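`FC/[C:6](=[O+:1]/[O-:4])[CH2:9]F>>FC/[C:6]([O:1][OH:4])=[CH:9]/F`

`CC(=O)OCC/[C:6]([CH2:9]COC(C)=O)=[O+:1]/[O-:4]>>CC(=O)OCC/[C:6](=[CH:9]/COC(C)=O)[O:1][OH:4]`

As drawn, from left to right, either reaction is a 1,4-shift of a hydrogen from the syn alkyl group of a carbonyl oxide to its end oxygen.

Both reactions share one reacting core: a carbonyl oxide in which C6 is double-bonded to O1, O1 carries the formal positive charge and the end oxygen O4 carries the formal negative charge. C6 bears two carbon arms, and C9 is the arm carbon that gives up H9. In both reactions H9-O4 forms and H9-C9 breaks in the same step. C9-C6 rises to a double bond and C6-O1 drops to a single bond, while O1 and O4 remain bonded to each other. The products carry no formal charges. The group that is changed sits directly on C9, the atom that loses H9. In the fluoro member it is a fluorine atom, and C9 carries fluorine and two hydrogens, one of them H9. In the acetoxymethyl member it is an acetoxymethyl group, a methylene joined through oxygen to an acetyl group, and C9 carries that group and two hydrogens. Each reactant is symmetric as drawn: the other arm on C6 is a fluoromethyl group in the fluoro member and a methylene bearing an acetoxymethyl group in the acetoxymethyl member. The product of the fluoro member is an alkene hydroperoxide: O1 stays on C6, O4 bears the former H9, and C9 keeps fluorine and one hydrogen. The product of the acetoxymethyl member has the same hydroperoxy group on C6, and C9 keeps the acetoxymethyl group and one hydrogen.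

The two barriers have the same kind of zero: the reactant at its lowest located minimum; at 1.0 kcal/mol or less a gap counts as too close to call; the geometries come from B3LYP-D3(BJ)/def2-SVP for both levels; the kind of energy and the medium stay the same throughout: electronic energy, in the gas phase. The fluoro member comes to a barrier of 27.9 kcal/mol at B3LYP-D3(BJ)/def2-SVP, the acetoxymethyl member to one of 17.3 kcal/mol: the acetoxymethyl member has the lower barrier, by 10.6 kcal/mol. At ωB97M-V/def2-TZVP the calculation gives 27.7 kcal/mol for the fluoro member and 16.8 kcal/mol for the acetoxymethyl member; between the two lies a gap of 10.9 kcal/mol, the acetoxymethyl member being the lower. The change from B3LYP-D3(BJ)/def2-SVP to ωB97M-V/def2-TZVP moves the fluoro member's barrier by -0.2 kcal/mol and the acetoxymethyl member's by -0.5 kcal/mol; the gap, the acetoxymethyl member's barrier less the fluoro member's, goes from -10.6 kcal/mol to -10.9 kcal/mol: a move of 0.3 kcal/mol. With 82 pairs of 38 reactions of this class counted, barriers move by 0.4 kcal/mol in the median, gaps by 0.7 kcal/mol, each taken without its sign; in eight of ten pairs the gap moves by 1.2 kcal/mol at most; the order that is called at B3LYP-D3(BJ)/def2-SVP, in 54 pairs, stands at ωB97M-V/def2-TZVP in 50, is turned round in none and is too close to call in 4; this pair is among those counted. Should a further pair of this class come up, the gap at ωB97M-V/def2-TZVP is usually found within 1.2 kcal/mol of the gap at B3LYP-D3(BJ)/def2-SVP; a barrier's own median move, 0.4 kcal/mol, does not exceed a gap's 0.7 kcal/mol; none of these numbers says how accurate either level is. Worked on this pair: a move of 0.3 kcal/mol, within the allowance of 1.2 kcal/mol; and the order stands: the lower barrier is the acetoxymethyl member's at B3LYP-D3(BJ)/def2-SVP and at ωB97M-V/def2-TZVP.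

How often such an estimate holds was counted on some computed cases of the class; for further cases it may hold less often.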